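The bonds to be made and broken are read from the labels of the step: `[O-:6][c:4]1ccc(cc1CNc1c2c(cccc2)ccc1)[N+](=O)[O-].[CH3:1][Br:2]>>c12ccccc2cccc1NCc1[c:4]([O:6][CH3:1])ccc(c1)[N+](=O)[O-].[Br-:2]`. O6-C1 forms and C1-Br2 breaks. In the reactants O6 carries the negative charge and sits on the ring carbon C4, and C1 is the methyl carbon of the bromomethane. In the products O6 carries C1, and the negative charge stands on Br2. The nitro group and the side chain with its naphthalene ring keep all their drawn bonds.

As drawn, the step is a substitution of halide by an aryloxide.

How high is the barrier of this step? An energy needs its convention: the scale is gas-phase electronic energy, from the separate molecules, where nothing else is named. The neural network potential OrbMol v2 produced both geometries and energies. The saddle point carries a barrier of 10.1 kcal/mol, in electronic energy, above the separated molecules. The path started from a single starting conformer.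

Is that the only number, or does it change with the kind of energy? The treatment of low modes after Grimme places each vibration's entropy between that of a harmonic oscillator and that of a free rotor, the softer the vibration the closer to the rotor, while zero-point energy and enthalpy stay harmonic. On the scale of free energy (low modes treated after Grimme, 1 atm and 298 K), the barrier from the separate molecules lies 12.3 kcal/mol higher than in electronic energy. The same saddle point carries a barrier of 22.4 kcal/mol, in free energy, above the isolated molecules.

From where is the barrier counted? Two partners offer two zeros: the molecules apart, and the pair that they form. The electronic barrier is 7.9 kcal/mol higher from the complex of the two partners than from the isolated molecules. Measured so, the saddle point carries a barrier of 18.0 kcal/mol, in electronic energy, above the complex of both partners. The last figure for this step is a barrier of 20.0 kcal/mol, in free energy, above the two partners' complex. The potential approximates ωB97M-V with def2-TZVPD.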